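`CC(C)CC[CH2:9][C:8](=O)[N:4]=[N+:5]=[N-:6]>>CC(C)CC[CH2:9][N:4]=[C:8]=O.[N:5]#[N:6]`
`CN(C)C(=O)C[CH2:9][C:8](=O)[N:4]=[N+:5]=[N-:6]>>CN(C)C(=O)C[CH2:9][N:4]=[C:8]=O.[N:5]#[N:6]`

Read from left to right, both reactions drawn here are of one class: each is a Curtius rearrangement.

One swap separates the two structures: where the isobutyl member carries an isobutyl group, the dimethylcarbamoyl member carries a dimethylcarbamoyl group, which is a carbonyl carbon bearing a dimethylamino nitrogen. The rest of the drawing is shared. Each molecule is an acyl azide: a carbon chain that runs through the methylene carbon C9 to the carbonyl carbon C8, and on C8 the azide chain N4, N5, N6. Bond changes, the same for both members: C9-N4 forms, C9-C8 breaks and N4-N5 breaks. C8-N4 rises to a double bond, and N5-N6 becomes a triple bond. The changed group hangs on the unlabelled methylene carbon bonded to C9. It stands on no atom that gains or loses a bond, and one carbon lies between it and C9. None of its own bonds changes as drawn. Each member gives two products: dinitrogen, made of N5 and N6, and an isocyanate, in which N4 stands between C9 and C8 and C8 holds its oxygen.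

Both members' barriers are counted from the reactant at its lowest located minimum; each structure is optimised at B3LYP-D3(BJ)/def2-SVP, and the harmonic frequencies are computed on it at the same level; gaps of 1.0 kcal/mol or less are left uncalled; the numbers compared are barriers at B3LYP-D3(BJ)/def2-SVP in the gas phase; to get the zero-point-corrected energy, the harmonic vibrations' zero-point energy is added to the electronic energy.

The isobutyl member comes to a barrier of 35.8 kcal/mol in electronic energy, the dimethylcarbamoyl member to one of 38.7 kcal/mol: the two lie 2.9 kcal/mol apart, and the isobutyl member has the lower barrier.

For the isobutyl member the barrier in the zero-point-corrected energy is 32.9 kcal/mol, for the dimethylcarbamoyl member it is 36.0 kcal/mol: the two lie 3.1 kcal/mol apart, and the isobutyl member has the lower barrier.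

From electronic energy to the zero-point-corrected energy the isobutyl member's barrier moves by -2.9 kcal/mol and the dimethylcarbamoyl member's by -2.7 kcal/mol; the dimethylcarbamoyl member's barrier less the isobutyl member's makes a gap of +2.9 kcal/mol before the change and of +3.1 kcal/mol after, a move of 0.2 kcal/mol.

Across 297 counted pairs of 203 reactions in this class, by size, the median move is 3.0 kcal/mol for a barrier and 0.1 kcal/mol for a gap, and eight gaps of ten move by 0.2 kcal/mol or less; where the gap is called in electronic energy, in 146 pairs, the order holds in the zero-point-corrected energy in 141, turns in none and is too close to call in 5; this pair is one of those counted.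

As for a further pair of this class, the gap in electronic energy carries over to the zero-point-corrected energy as it is, within 0.2 kcal/mol in eight cases of ten; against a gap's 0.1 kcal/mol, a barrier's own median move is 3.0 kcal/mol: twice as much or more; these numbers leave aside how near the harmonic treatment comes to the truth.

The gap of this pair moves by 0.2 kcal/mol, which lies within the 0.2 kcal/mol of eight in ten; the order of the two holds, with the isobutyl member the lower in electronic energy as in the zero-point-corrected energy.

How often such an estimate holds was counted on some computed cases of the class; for further cases it may hold less often.

B3LYP-D3(BJ)/def2-SVP puts the electronic barriers too high: on the same geometries ωB97M-V/def2-TZVP gives 27.2 kcal/mol for the isobutyl member and 30.2 kcal/mol for the dimethylcarbamoyl member.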